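How far apart do two kinds of calculation put the barrier of `C=[C:4]([CH:6]=[O:3])[N:9](C)N>>C=[C:4]1[O:3][CH:6]1[N:9](C)N`, and what do I allow for on a next step of the same kind?

N9-C6 has to form, C4-O3 has to form, N9-C4 has to break, and C6-O3 drops to a single bond. What changes in this step is this: a carbon-nitrogen bond forms, a carbon-oxygen bond forms, a carbon-nitrogen bond breaks and a carbon-oxygen double bond becomes a single bond; the class of this step holds steps that start from one molecule, taken from two public data sets and computed anew, that share one pattern of such changes with it. The sorting looks at the changing bonds and at which of them share an atom, at nothing beyond in the molecule; the members hold up to 9 non-hydrogen atoms.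

Let us take the reactant atom by atom. It is an open-chain aldehyde. C4 is its central carbon, and it carries three things: a methylene end through a carbon-carbon double bond, the formyl carbon C6, and N9. C6 bears one hydrogen and a double bond to O3, which is bonded to C6 alone. N9 bears a methyl group and an amino group, and it stands one atom away from C6, with C4 between them. At the saddle point the reacting atoms form a ring of four atoms.

The product is a methylene oxirane. Its new feature is a three-membered ring of C4, O3 and C6, in which O3 bridges the two carbons. C4 now bears the methylene end as its one substituent outside the ring, and C6 bears its hydrogen and N9.

Electronic energies in the gas phase, barriers from the minimum at the reactant end of the path; both levels on geometries from B3LYP-D3(BJ)/def2-SVP. 89.7 kcal/mol at M06-2X/def2-TZVP, 87.7 kcal/mol at ωB97M-V/def2-TZVP: this step's barrier moves by -2.0 kcal/mol between the two. In its class, 109 steps computed alike, the same change comes to -0.6 kcal/mol in the median and to between -2.4 kcal/mol and +0.5 kcal/mol in eight of ten: this step lies inside that span. A median move of -0.6 kcal/mol is less than the scatter around it: the allowance counts for more than the median; what carries over to a next step computed alike is the barrier at M06-2X/def2-TZVP plus the class's median, with an allowance of 1.8 kcal/mol, as an estimate of the barrier at ωB97M-V/def2-TZVP: it held in eight of ten or more of these steps. Taken as it is, this step's barrier at M06-2X/def2-TZVP misses the one at ωB97M-V/def2-TZVP by 2.0 kcal/mol; the sum with the median, 89.1 kcal/mol, is 1.4 kcal/mol off, within the allowance. This step belongs to the 109 steps counted.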